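In `O=[S:2]1(=O)[CH2:1][CH:7]=[CH:10][CH:3]=[C:4](c2ccccc2Cl)[CH2:5]1`, sulfur S2 bears two oxygens and is flanked by two methylene carbons, C1 and C5. The neighbour of C1 is C7, which carries one hydrogen and is doubly bonded to C10. The neighbour of C5 is C4, a ring carbon that bears an aryl group, a phenyl ring with a chlorine ortho to the point of attachment, and is doubly bonded to C3. The seven-membered ring runs from S2 through C1, C7, C10, C3, C4 and C5 and back to S2, and the single bond C10-C3 joins its two carbon-carbon double bonds. The reaction as drawn is `O=[S:2]1(=O)[CH2:1][CH:7]=[CH:10][CH:3]=[C:4](c2ccccc2Cl)[CH2:5]1>>O=[S:2]=O.Clc1ccccc1[C:4](/[CH:3]=[CH:10]\[CH:7]=[CH2:1])=[CH2:5]`.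

As drawn, from left to right, this step is a cheletropic loss of sulfur dioxide from a 2,7-dihydrothiepine 1,1-dioxide to a hexa-1,3,5-triene whose middle double bond is cis along the chain.

Two bonds break, C1-S2 and C5-S2, and S2 departs with its two oxygens as `O=S=O`. The other product, `[CH2:1]=[CH:7]/[CH:10]=[CH:3]\[C:4](=[CH2:5])c1ccccc1Cl`, is an open chain. In it, C1-C7 rises to a double bond, which makes C1 a methylene end. C4-C5 also rises to a double bond, which makes C5 a methylene end on the aryl-bearing C4. C10-C3 rises to a double bond as well, and this is the cis double bond of the chain. C7-C10 and C3-C4 each drop to a single bond.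

Counted from the reactant at its lowest located minimum: electronic energies, gas phase, geometries from B3LYP-D3(BJ)/def2-SVP throughout. +0.2 kcal/mol: by so much this step's barrier moves from B3LYP/def2-SVP, 19.1 kcal/mol, to B3LYP-D3(BJ)/def2-SVP, 19.3 kcal/mol. The moves of 137 steps computed alike in its class have the median +1.6 kcal/mol; eight of ten of those steps lie between +0.9 kcal/mol and +1.8 kcal/mol: this step lies under the lower end of that span. On a next step computed alike the B3LYP/def2-SVP barrier and the class's median together estimate the barrier that B3LYP-D3(BJ)/def2-SVP would give, allowance 0.7 kcal/mol: for eight of ten or more of the counted steps the allowance was enough. Taken as it is, this step's barrier at B3LYP/def2-SVP misses the one at B3LYP-D3(BJ)/def2-SVP by 0.2 kcal/mol; counting the median in, the sum is 20.7 kcal/mol, the distance 1.4 kcal/mol: outside the allowance; here the barrier at B3LYP/def2-SVP taken as it is lies nearer than the sum. This step is one of the 137 steps counted. This step's barrier is better taken from ωB97M-V/def2-TZVP, which on the same geometries gives 36.8 kcal/mol.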